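A: How high is the barrier when this molecule turns about its central bond?

B: Start from the drawing. `[cH:11]1cccc[c:4]1-[c:12]1nc(-c2ccc(cc2)Br)[n:8]([c:9]1-[c:2]1[n:6]([CH3:1])c(c[n:7]1)[N+]([O-])=O)[OH:10]` The moving part is C2-C9, the bond that joins the ring carrying the nitro group to the ring carrying the bromophenyl group.

A: What kind of motion is that?

B: The motion is the passage of two joined aromatic rings through a common plane.

A: Which atoms stand at the flanks of that bond?

B: Of the four atoms beside the axis, N7 is bare, N6 bears a methyl group, N8 bears a hydroxy group and C12 bears an aryl ring. In the flat form N6 lines up with N8, and N7 with C12.

A: What produced the numbers?

B: The origin of both geometries and energies is a neural network potential named OrbMol v2. Tell the forecast first, the one made from the drawing and the motion alone.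

A: The forecaster saw both flanks of the bond as crowded and took the reverse of the flat form for the best arrangement, with H10 reaching N7 to close a hydrogen-bonded ring. The nitro group weakened N7 as an acceptor somewhat, but the forecaster still judged the contact worthwhile. That arrangement put the methyl group on the side of the phenyl ring on C12, and the forecaster reasoned that this clash forced a twist, resisted by the hydrogen bond and by conjugation. The flat form looked much worse to the forecaster, with the methyl group on N6 pressing against O10, N7 lying against C12 and the hydrogen bond lost on the way. The forecaster allowed some relief, as the hydroxy group swung its hydrogen away, the phenyl ring turned aside and the bonds at C2 and C9 splayed outward. Rings of this kind opened their outer angles wide, the forecaster noted, and the clash seemed milder than between larger rings. Adding the lost hydrogen bond to the crowding between methyl and oxygen, the forecaster committed to a figure for the barrier.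

B: Now the calculation. Gas-phase electronic energy is meant, counted from the starting minimum. The calculation gives a barrier of 21.1 kcal/mol and 15.2 kcal/mol for the reverse step. A single starting conformer underlies the barrier. The step ends 5.9 kcal/mol above its start.

A: What stands behind those energies?

B: The potential was trained to match ωB97M-V with def2-TZVPD.

A: And how did the forecast fare?

B: The forecast of 15.0 kcal/mol for the barrier was 6.1 kcal/mol too low.

A: What does the bond do along the way?

B: The twist about C2-C9 reads 11° at the saddle point, against about 35° in the form it leaves and about 55° in the form it reaches. The guess for the twist at the start, 40°, lay about 5° too wide. At the saddle point the torsion angle N6-C2-C9-C12 comes to 166°. C2-C9 passes from 1.45 Å through 1.47 Å at the saddle point to 1.46 Å.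

A: Which contacts mark the passage?

B: On the edge where N6 faces N8, the closest contact at the saddle point is H1···O10 at 2.29 Å. At the transition state, where N7 meets C12, N7···H11 is down to 2.87 Å. The angle C2-C9-N8 reads 131° at the saddle, against 119° in the form it leaves and 123° in the form it reaches.

A: What becomes of the hydroxy hydrogen?

B: H10···N7 is 4.9 Å at the saddle point, against 1.9 Å in the form it leaves and 3.7 Å in the form it reaches. A turn about N8-O10 comes with the motion.

A: Does the ring on C12 stay put?

B: C12-C4 turns as well on the way.

A: Does this cover both ways of going round?

B: Only this passage was computed, not the one that brings N6 past C12.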